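The groups on and next to the reacting atoms can be read directly from the drawing of the step: `CC(=O)OCc1cc[n:6][c:7]([N:8]=[N+:9]=[N-:4])c1>>CC(=O)OCc1cc[n:6]2[c:7](c1)[n:8][n:9][n:4]2`. As drawn, from left to right, this step is an azide-tetrazole ring closure.

The reactant is a pyridine ring with two substituents. An azide chain is attached at C7, the ring carbon bonded to the ring nitrogen N6, and N6 itself carries no substituent. The other ring neighbour of N6 is a carbon bearing one hydrogen, as is the other ring neighbour of C7. Along the chain, N8 is the atom attached to C7, N9 is the central atom with the formal positive charge, and N4 is the terminal atom with the formal negative charge. The second substituent is a methylene group bearing an acetate ester. It stands on the ring carbon bonded to that hydrogen-bearing neighbour of C7, and none of the bonds of the ester group changes between the two drawn structures.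

In the reactant, N6, C7, N8, N9 and N4 are linked in an open chain, with N6 and N4 at its two ends. One new bond joins those ends: N6-N4 forms. C7-N8, drawn as a single bond in the reactant, gains double-bond character. N9-N4, drawn as a double bond in the azide, is drawn in the product as a bond of the new ring. No bond breaks in the drawing.

The product, `CC(=O)OCc1cc[n:6]2[n:4][n:9][n:8][c:7]2c1`, holds a new five-membered ring, which shares N6 and C7 with the six-membered ring. N6 now bears three ring bonds, and the product has no formal charges.

Electronic energies in the gas phase, barriers from the reactant at its lowest located minimum; both levels on geometries from B3LYP-D3(BJ)/def2-SVP. The barrier of this step: 21.4 kcal/mol at B3LYP/def2-SVP; 20.6 kcal/mol at B3LYP-D3(BJ)/def2-SVP; the move, -0.8 kcal/mol. Eight of ten of the 355 steps of its class computed alike show a move between -1.0 kcal/mol and -0.5 kcal/mol, with a median of -0.6 kcal/mol: this step lies inside that span. For a next step of this class computed alike: add the class's median to the barrier at B3LYP/def2-SVP and allow for 0.4 kcal/mol: so near the sum came to the barrier at B3LYP-D3(BJ)/def2-SVP in eight of ten or more of these steps. This step's own sum, 20.8 kcal/mol, misses its barrier at B3LYP-D3(BJ)/def2-SVP by 0.2 kcal/mol: within the allowance.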